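Look at the reaction as drawn: `C1=C(c2ccccc2)[C@H](c2ccccc2)[C@@H](c2ccccc2)C[C@@H]1[OH:6].CN(C)c1cc[n+:2]([C:8](C)=O)cc1.CC(=O)[O-:5]>>C[C:8](=O)[O:6][C@@H]1C=C(c2ccccc2)[C@H](c2ccccc2)[C@@H](c2ccccc2)C1.CC(=O)[OH:5].CN(C)c1cc[n:2]cc1`. On the left you have three reactants. The substrate is a six-membered ring with one double bond and three phenyl groups. Its hydroxyl group consists of O6 with H6 on it. The acetyl dimethylaminopyridinium carries a positive formal charge on N2, and N2 is bonded to the acetyl carbon C8. The acetate carries its negative charge on O5. What has to change? O6-C8 forms and H6-O5 forms, while C8-N2 breaks and O6-H6 breaks. On the right you find the ester of the substrate, acetic acid and the neutral aminopyridine. What happens here is an acyl transfer from an acyl pyridinium ion to an alcohol, with a carboxylate taking the proton.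

Now put yourself in the forecaster's seat. The forecaster was shown the drawings, the bonds that change, the method and what was asked, but no number. How high should the barrier be? The forecaster pictured the reactants as a tight ion pair with the acetate held between the cation and the alcohol. The forecaster thought that the strong stabilisation of this pair would keep the barrier from vanishing. The forecaster reasoned that the acetate would preorganise and polarise the alcohol. It reasoned that proton transfer to the acetate would make O6 a good nucleophile. The forecaster mistakenly credited the dimethylamino group with making the pyridine a reasonable leaving group, when this donor in fact makes it a poorer one, and also thought that the dimethylamino group would lower the electrophilicity of C8 somewhat.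

What should the transition state look like? The forecaster expected O6-C8 to be longer than a normal single bond there. The forecaster reasoned that C8-N2 would be long and weak in the acyl pyridinium. It expected that bond to stretch noticeably at the transition state with the pyridine departing.

Now for the calculation. Both energies and geometries were taken from OrbMol v2, which is a neural network potential. The potential was fitted to ωB97M-V/def2-TZVPD. A small network taught on like steps at the potential's target DFT level adjusted the electronic energies and left the geometries unchanged. The zero is the starting minimum, in gas-phase electronic energy; at the start of the path the molecules form a single complex. How high is the climb? The calculation arrives at a barrier that comes to 9.0 kcal/mol. The blind guess of 12.0 kcal/mol for the barrier lies 3.0 kcal/mol over the calculated value. Next comes a reaction energy of -15.1 kcal/mol from the first minimum to the last, the products staying together as one complex. Just one starting conformer and arrangement of the partners was followed.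

Let us go through the saddle point bond by bond. The Wiberg bond orders stem from GFN2-xTB. Where is the proton? For the hydroxyl group you find O6-H6 measuring 1.00 Å at the reactant end and O6-H6 measuring 1.26 Å at the saddle point. Beside that length stands an O6-H6 bond order of 0.36. On the acetate side you read H6-O5 measuring 1.16 Å at the saddle and H6-O5 measuring 0.98 Å at the end of the path. The matching figure is an H6-O5 bond order of 0.47 at the saddle.

And the new carbon-oxygen bond? The computed structure shows O6-C8 measuring 1.96 Å at the saddle. The guess of 1.75 Å for O6-C8 is 0.21 Å shorter than the calculated value. In the ester you get O6-C8 measuring 1.36 Å at the product end of the path. The saddle point also gives an O6-C8 bond order of 0.34 in the transition state.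

What remains is the bond to the pyridine. Here you have a C8-N2 bond order of 0.84. The reactant shows C8-N2 of length 1.46 Å at the path's reactant end, and the saddle point shows C8-N2 measuring 1.52 Å at the transition state. The guess of 1.70 Å for C8-N2 is 0.18 Å longer than the calculated value. The electronic energies include no zero-point energy, while a hydrogen moves in this step. The path ends with the pyridine off the carbon, and a shallow adduct in between cannot be ruled out at the reference level.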